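I look at the drawing before anything else: `C[S:8][O:6][C@H:3](c1cccnc1)[C:9]#[CH:4]>>C[S@:8]([CH:4]=[C:9]=[CH:3]c1cccnc1)=[O:6]`. C3 carries a pyridyl ring, a hydrogen, O6 and the alkyne carbon C9. O6 is bonded to S8, and S8 carries a methyl group. C4 is the alkyne end, with one hydrogen on it.

Now I list the changes. C4-S8 forms. C3-O6 breaks. C9-C3 rises to a double bond. O6-S8 rises to a double bond. C4-C9 goes from a triple to a double bond. At the transition state the reacting atoms form a ring of five atoms.

The step drawn here, read from left to right, is a [2,3]-sigmatropic rearrangement of a propargylic sulfenate to an allenyl sulfoxide.

What would one expect from these structures? The forecaster reasoned that the pyridyl ring should ease the charge building on C3. It also expected that ring to conjugate with the new double bond. The forecaster thought the change from alkyne to allene should cost some energy. The new bond at C4 was expected to be weaker than a carbon-oxygen bond. The forecaster judged that a strong, polar sulfur-oxygen double bond should outweigh both costs. A clearly exothermic step would result. For the climb, the forecaster reasoned that the linear alkyne must bend at C4, which should make this shift harder than an allylic one. The pyridyl ring and the sulfur-led attack should moderate that.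

Now I need energies. Energies are given in electronic energy at ωB97M-V/def2-TZVP//B3LYP-D3(BJ)/def2-SVP in the gas phase, unless something else is named, and a barrier is counted from the reactant at its lowest located minimum. The calculation gives a barrier of 22.0 kcal/mol in electronic energy above the reactant at its lowest located minimum at ωB97M-V/def2-TZVP//B3LYP-D3(BJ)/def2-SVP in the gas phase. On the height of the climb: the blind forecast of 24.0 kcal/mol for the barrier in electronic energy above the reactant at its lowest located minimum at ωB97M-V/def2-TZVP//B3LYP-D3(BJ)/def2-SVP in the gas phase came out 2.0 kcal/mol too high, which counts as a hit.

From where do I count? The minimum at the reactant end of the path is a starting point of its own, and from there I get a barrier of 22.0 kcal/mol in electronic energy above the minimum at the reactant end of the path at ωB97M-V/def2-TZVP//B3LYP-D3(BJ)/def2-SVP in the gas phase.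

I keep the structures and change the method. Keeping the structures of the saddle point and of the minima on both sides as B3LYP-D3(BJ)/def2-SVP gave them, the barrier in electronic energy above the reactant at its lowest located minimum in the gas phase is 17.9 kcal/mol at B3LYP-D3(BJ)/def2-SVP, 20.1 kcal/mol at PBE0-D3(BJ)/def2-SVP, 25.8 kcal/mol at ωB97X-D/def2-SVP, 20.6 kcal/mol at ωB97X-D/def2-TZVP and 22.0 kcal/mol at ωB97M-V/def2-TZVP. Now I take each shift in turn. Set against B3LYP-D3(BJ)/def2-SVP, PBE0-D3(BJ)/def2-SVP//B3LYP-D3(BJ)/def2-SVP raises the barrier, counted from the reactant at its lowest located minimum, by 2.1 kcal/mol, both in electronic energy in the gas phase. Set against B3LYP-D3(BJ)/def2-SVP, ωB97X-D/def2-SVP//B3LYP-D3(BJ)/def2-SVP raises the barrier, counted from the reactant at its lowest located minimum, by 7.9 kcal/mol, both in electronic energy in the gas phase. Set against B3LYP-D3(BJ)/def2-SVP, ωB97X-D/def2-TZVP//B3LYP-D3(BJ)/def2-SVP raises the barrier, counted from the reactant at its lowest located minimum, by 2.7 kcal/mol, both in electronic energy in the gas phase.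

The continuum media come last. Going from the gas phase to a conductor-like polarizable continuum model of acetonitrile at B3LYP-D3(BJ)/def2-SVP, in electronic energy, moves the barrier, counted from the reactant at its lowest located minimum, by 0.4 kcal/mol, which counts as about the same. Going from the gas phase to the SMD (solvation model based on density) continuum model of acetonitrile at B3LYP-D3(BJ)/def2-SVP, in electronic energy, moves the barrier, counted from the reactant at its lowest located minimum, by 0.6 kcal/mol, which counts as about the same. Going from the gas phase to a conductor-like polarizable continuum model of toluene at B3LYP-D3(BJ)/def2-SVP, in electronic energy, moves the barrier, counted from the reactant at its lowest located minimum, by 0.2 kcal/mol, which counts as about the same. Going from the gas phase to the SMD (solvation model based on density) continuum model of toluene at B3LYP-D3(BJ)/def2-SVP, in electronic energy, moves the barrier, counted from the reactant at its lowest located minimum, by 0.5 kcal/mol, which counts as about the same.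

Where does the step lead? The path ends with a -6.3 kcal/mol reaction energy in electronic energy between the minima at the two ends of the path at ωB97M-V/def2-TZVP//B3LYP-D3(BJ)/def2-SVP in the gas phase. The two sides show a -6.3 kcal/mol reaction energy in electronic energy between the separate, relaxed molecules of the two sides at ωB97M-V/def2-TZVP//B3LYP-D3(BJ)/def2-SVP in the gas phase. The same step shows a 0.5 kcal/mol reaction energy in electronic energy between the minima at the two ends of the path at B3LYP-D3(BJ)/def2-SVP in the gas phase. The blind forecast of -15.0 kcal/mol for the reaction energy in electronic energy between the separate, relaxed molecules of the two sides at ωB97M-V/def2-TZVP//B3LYP-D3(BJ)/def2-SVP in the gas phase came out 8.7 kcal/mol too low.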